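Which of the two new bonds in this step has come further at the transition state?

The step as drawn is `N#CC[C:5]#[CH:1].C1CO[BH:2]O1>>N#CC[C:5](=[CH2:1])[B:2]1OCCO1`. The step drawn here, read from left to right, is a hydroboration of an alkyne by a free monomeric borane, boron and hydrogen adding to one side over four centres. Partner A is `[CH:1]#[C:5]CC#N`, which bears C1 and C5, and partner B is `[BH:2]1OCCO1`, which bears B2 and H2.

Start with the structures. Partner B is a five-membered ring of one boron, two oxygens and two carbons. In it, B2 stands between the two ring oxygens and carries H2. In partner A, C1 is the terminal carbon of the triple bond, and C5 carries a methylene group that bears the cyano group.

What has to change? Two bonds form, C5-B2 and C1-H2, and one breaks, B2-H2. C5-C1 goes from a triple bond to a double bond in the same step. Boron thus ends on the inner carbon, next to the methylene group, and H2 ends on the terminal carbon. Three things stay open. How far has each bond moved at the saddle point, which partner gives electrons, and what does each partner pay for its new shape?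

How long are the three bonds at the saddle point? The optimised structure has 1.75 Å for C5-B2 and 1.68 Å for C1-H2 and 1.28 Å for B2-H2 at the transition state. The breaking bond sets out from B2-H2 measuring 1.20 Å at the reactant end of the path. The two new bonds arrive at C5-B2 measuring 1.56 Å at the product end of the path and C1-H2 measuring 1.09 Å.

How far has each bond come? The charges are IAO charges and the bond orders are of Wiberg's kind, in the IAO basis, at B3LYP-D3(BJ)/def2-SVP. C5-B2 stands at 52% of its change in bond order at the transition state, and C1-H2 stands at 19% of its change in bond order. For the bond that breaks, B2-H2 stands at 33% of its change in bond order. C5-B2 is further along than C1-H2 at the transition state, because the bond order of C1-H2 at the transition state, 0.18, is smaller than that of C5-B2, 0.51.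

Where between reactant and product does this point lie? On average the three forming and breaking bonds stand at 35% of their change in bond order at the transition state. This is an early transition state, and the path runs in one stage.

Which partner gives electrons? Partner A has given up 0.19 e of charge at the transition state, and partner B has taken up 0.19 e of charge at the transition state. For C1 the calculation has -0.20 e on C1 at the reactant end of the path, beside -0.05 e on C1 at the transition state. For C5 the pair is -0.02 e on C5 at the reactant end of the path and 0.00 e on C5 at the transition state. And the frontier orbitals, which pairing lies closer? The gap from the HOMO of partner B to the LUMO of partner A at B3LYP-D3(BJ)/def2-SVP, 7.8 eV, is smaller than the gap from the HOMO of partner A to the LUMO of partner B at B3LYP-D3(BJ)/def2-SVP, 8.9 eV.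

What does it cost to bend each partner into its shape at the saddle point? Here the level is ωB97M-V/def2-TZVP//B3LYP-D3(BJ)/def2-SVP in the gas phase, energies are told in electronic energy and a barrier is measured from the separated molecules, save where something else is named. The electronic distortion energy of partner B at B3LYP-D3(BJ)/def2-SVP in the gas phase, 28.8 kcal/mol, is larger than that of partner A, 6.7 kcal/mol. Next comes an electronic interaction energy of -4.6 kcal/mol between the two distorted partners at the transition state at B3LYP-D3(BJ)/def2-SVP in the gas phase.

How high is the barrier? The computed climb comes out as a barrier of 33.8 kcal/mol above the separated molecules, in electronic energy at ωB97M-V/def2-TZVP//B3LYP-D3(BJ)/def2-SVP in the gas phase.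

Where does the step end? Vinyl boron and all, the product side closes the path with a reaction energy that comes to -53.5 kcal/mol between the separate, relaxed molecules of the two sides, in electronic energy at ωB97M-V/def2-TZVP//B3LYP-D3(BJ)/def2-SVP in the gas phase.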